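`Fc1cc(F)cc([S@@:7]([S:5][CH3:6])=[O:8])c1`

Two sulfur atoms sit side by side in the reactant, joined by a single bond. S7 carries O8, drawn doubly bonded, and a phenyl ring with a fluorine atom at each meta position; the drawing gives S7 a defined configuration. S5 has one further neighbour, the methyl carbon C6, and H6 is one of the three hydrogens on that carbon. The chain of atoms runs O8, S7, S5, C6, H6, with O8 and H6 at its two ends.

The reaction as drawn is `Fc1cc(F)cc([S@@:7]([S:5][CH3:6])=[O:8])c1>>[CH2:6]=[S:5].Fc1cc(F)cc([S:7][OH:8])c1`.

The step drawn here, read from left to right, is a syn elimination of a thiosulfinate over five centres, giving a thiocarbonyl compound and a sulfenic acid.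

Which bonds change between these atoms? H6-C6 breaks and H6-O8 forms, which hands the hydrogen from the methyl carbon to the oxygen at the other end of the chain. S5-S7 breaks in the same step, and the reactant comes apart into two molecules.

What is new in each of them? C6-S5 rises to a double bond, so C6 now bears two hydrogens and S5 has C6 as its sole neighbour. In the other molecule O8 bears the former H6 as a hydroxyl group, its link to S7 is drawn single, and S7 bears that group and the ring.

In this class one molecule passes through the saddle point; its barriers here are measured from the reactant at its lowest located minimum, at B3LYP-D3(BJ)/def2-SVP, on that level's own geometries and harmonic frequencies, the gas ideal at 1 atm, 298.15 K. To reach a free energy of activation the electronic barrier is corrected for zero-point energy, for thermal enthalpy and, through minus the temperature times its change, for entropy. This step's barrier: 18.0 kcal/mol in electronic energy, 15.0 kcal/mol in free energy; the correction is -3.0 kcal/mol. Four in five of 96 counted steps of the class show a correction from -4.1 kcal/mol to -2.8 kcal/mol, median -3.2 kcal/mol; this step's correction lies inside that range. An estimate for a further step of the class: its electronic barrier with 3.2 kcal/mol taken off, give or take 0.9 kcal/mol; at least four counted steps in five bear that out. 18.0 kcal/mol less 3.2 kcal/mol leaves 14.8 kcal/mol; computed: 15.0 kcal/mol; the gap, 0.2 kcal/mol, lies inside the margin. The def2-SVP basis is too small for the bonds of oxidised sulfur. With the geometries unchanged, a better level, ωB97M-V/def2-TZVP, gives this step an electronic barrier of 29.8 kcal/mol.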